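`C[B:6](C)[CH2:1]/[CH:5]=[CH:9]\c1ccc([N+](=O)[O-])cc1`

We begin at the reactant end of the path, where B6 is bonded to the methylene carbon C1 and the double bond joins C5 and C9. The step as drawn is `C[B:6](C)[CH2:1]/[CH:5]=[CH:9]\c1ccc([N+](=O)[O-])cc1>>C[B:6](C)[C@H:9](c1ccc([N+](=O)[O-])cc1)[CH:5]=[CH2:1]`.

The step drawn here, read from left to right, is a 1,3-borotropic shift of an allylboron compound.

On the left, B6 bears two methyl groups and is joined to C1. C1 is joined to C5, C5 is joined by a double bond to C9, and C9 carries the benzene ring with its nitro group. On the right, B6 stands on C9 and the double bond joins C1 and C5. Both sides hold the same atoms, and no other molecule takes part in the drawing. The ring, the nitro group and the two methyl groups are drawn alike on both sides. B6 has three carbon neighbours on either side, and the one from the chain changes from C1 to C9. So the boron atom passes from one terminus of the three-carbon chain to the other.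

At boron, B6-C9 forms and B6-C1 breaks. In the chain, C1-C5 rises to a double bond and C5-C9 drops to a single bond. The drawing gives the atoms and the bonds and stops there: the height of the path and the place of its highest point are open.

Now to the energies and the bond orders along the path. What follows is electronic energy at B3LYP-D3(BJ)/def2-SVP in the gas phase wherever nothing else is named, with each barrier counted from the minimum at the reactant end of the path. The bond orders are of Wiberg's kind, in the IAO basis.

The atoms to look at are B6, C1 and C9. Where does the transition state lie? The transition state lies at 54% of the stretch of the path in which the bonds change. Look at B6 and its bonds to C9 and C1: at 54% of the stretch of the path in which the bonds change the electronic energy at B3LYP-D3(BJ)/def2-SVP in the gas phase is 15.8 kcal/mol above the minimum at the reactant end of the path, with B6-C9 at 1.86 Å (bond order 0.55), B6-C1 at 1.86 Å (0.54).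

What position does the transition state take? Judged by how far the bond changes have come, the transition state is central.

How high is the climb to the transition state? The calculation gives a barrier in electronic energy above the minimum at the reactant end of the path at B3LYP-D3(BJ)/def2-SVP in the gas phase that comes to 15.8 kcal/mol. Beside it stands a barrier in electronic energy above the minimum at the reactant end of the path at ωB97M-V/def2-TZVP//B3LYP-D3(BJ)/def2-SVP in the gas phase that comes to 12.6 kcal/mol.

Along the path the bonds change in one stage.

How do B6-C9 and B6-C1 stand further along the stretch in which they change? At 98% of the stretch of the path in which the bonds change the electronic energy at B3LYP-D3(BJ)/def2-SVP in the gas phase is 7.4 kcal/mol above the minimum at the reactant end of the path, with B6-C9 at 1.61 Å (bond order 0.88), B6-C1 at 2.57 Å (0.13).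

At 98% of that stretch the path is not yet at its end: the energy there lies 3.0 kcal/mol above the minimum at the product end of the path. The step comes with a reaction energy of 4.4 kcal/mol in electronic energy between the minima at the two ends of the path at B3LYP-D3(BJ)/def2-SVP in the gas phase.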